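`C1=[N:7][CH2:6][CH2:9]O1`

The bond to be made, C9-H6, and the bonds to be broken, C6-H6 and C9-C6, are read off the labelled reaction `C1=[N:7][CH2:6][CH2:9]O1>>C(O[CH3:9])=[N+:7]=[CH-:6]`. A class here gathers steps in which the same bonds change; in this step a carbon-hydrogen bond forms, a carbon-carbon bond breaks, a carbon-hydrogen bond breaks and a carbon-nitrogen single bond becomes a double bond; its fellow members are steps that start from one molecule, from two public data sets, recomputed here. Of a structure only the changing bonds, and which of them have an atom in common, decide on membership; 10 non-hydrogen atoms is the largest member's size. The reactant is an oxazoline, a five-membered ring of C6, C9, N7, one oxygen and one unlabelled carbon. That carbon carries a single hydrogen, stands between the ring oxygen and N7, and is joined to N7 by a double bond. C6 is a methylene group bonded to N7 and C9, and one of its two hydrogens is H6. C9 is a second methylene group, bonded to C6 and to the ring oxygen. H6 passes from C6 to C9, and C9-C6 breaks in the same step, which opens the ring. C6-N7 rises to a double bond. At the saddle point C6, H6 and C9 form a three-membered ring, and N7 lies outside it. The product is an open chain: C9 now bears three hydrogens as the methyl group of a methoxy unit, N7 carries two double bonds and a formal positive charge, and C6 has one hydrogen and a formal negative charge. Gas phase, electronic energies, barriers from the minimum at the reactant end of the path; the geometries come from B3LYP-D3(BJ)/def2-SVP. This step's barrier is 75.3 kcal/mol at B3LYP/def2-SVP and 75.1 kcal/mol at B3LYP-D3(BJ)/def2-SVP: it moves by -0.2 kcal/mol. In its class, 94 steps computed alike, the same change comes to 0.0 kcal/mol in the median and to between -0.5 kcal/mol and +0.4 kcal/mol in eight of ten: this step lies inside that span. In the median the class hardly moves, by 0.0 kcal/mol: what matters is the allowance; for a next step computed alike expect the barrier at B3LYP-D3(BJ)/def2-SVP within 0.5 kcal/mol of its barrier at B3LYP/def2-SVP plus the class's median: it held in eight of ten or more of these steps. Taken as it is, this step's barrier at B3LYP/def2-SVP misses the one at B3LYP-D3(BJ)/def2-SVP by 0.2 kcal/mol; once the median is added the distance is 0.2 kcal/mol (the sum: 75.3 kcal/mol): within the allowance. This step is one of the 94 steps counted. With the geometries unchanged, a better level, ωB97M-V/def2-TZVP, gives this step a barrier of 85.8 kcal/mol.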